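`C1=[C:1]([N:2]=[C:8]2CC2)[CH2:7]1`

I start where the forecaster started. The forecaster pictured the ring methylene C7 wandering from C1 over to C8 in one single motion. Let me check that against the drawing. The reactant is `C1=[C:1]([N:2]=[C:8]2CC2)[CH2:7]1`. C7 and C1 sit in a three-membered ring that holds a double bond. C1 carries N2, and N2 is doubly bonded to C8, a member of a second three-membered ring. The product is `C1=[C:1]=[N:2][C:8]2(CC2)[CH2:7]1`. C7-C1 breaks. C7-C8 forms. A five-membered ring results, and C8 becomes a spiro centre. Good, that is the bookkeeping.

Now the forecaster's reasoning, step by step. The forecaster reasoned that opening the unsaturated small ring would pay for the cumulated double bonds of the product. It thought that these would be costly inside a five-membered ring. To the forecaster the two costs should roughly offset, so the saddle point was expected near the middle of the path. The forecaster pictured C7 partly bonded to both C1 and C8 on its way across the imine. It expected the breaking bond to be stretched beyond a normal single bond, and it expected the forming bond to be longer still. For the barrier, the forecaster judged that carbon shifts of this type should cost a good deal of energy even with help from the ring opening.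

I turn to the calculation. Geometry before energy. C7, C1, N2 and C8 are the reacting atoms, and they make a ring of four atoms at the saddle point. I take the new bond to begin with. The optimised saddle point has C7-C8 measuring 2.23 Å at the transition state. On that distance, the forecast of 2.22 Å for C7-C8 came out 0.01 Å too short, which counts as a hit. For scale, the path closes with C7-C8 measuring 1.59 Å at the product end of the path.

Next the bond that goes. It begins as C7-C1 measuring 1.51 Å at the reactant end of the path. The saddle point shows C7-C1 measuring 1.73 Å at the transition state. The forecast of 2.02 Å for C7-C1 came out 0.29 Å too long.

What moves in the imaginary mode? There is a single imaginary frequency of 496i cm-1. Within it, of the stretching of the two forming and breaking bonds in the imaginary mode, C7-C8 makes up 63%.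

Now bond orders. A convention is needed: bond orders are Wiberg bond orders in the IAO basis and charges are IAO charges, at B3LYP-D3(BJ)/def2-SVP. I find a bond order of 0.35 for C7-C8 at the transition state and a bond order of 0.51 for C7-C1. The two bonds through nitrogen come with a bond order of 1.52 for C1-N2 and a bond order of 1.21 for C8-N2. How far along is each? C7-C8 has made 37% of its change in bond order. C7-C1 has made 48% of its change in bond order. And on average the two forming and breaking bonds stand at 42% of their change in bond order. Concerning where the saddle point lies, the blind forecast that the transition state would be central holds: the transition state is central. Also, the path runs in one stage.

A look at C1 itself. It carries a charge of 0.11 e on C1 at the reactant end of the path and then a charge of 0.24 e on C1 at the transition state.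

Energies are left. The convention comes in here: the level is ωB97M-V/def2-TZVP//B3LYP-D3(BJ)/def2-SVP in the gas phase and the energies are given in electronic energy, unless something else is named; a barrier is counted from the minimum at the reactant end of the path. From end to end, the computed path has a reaction energy of 11.8 kcal/mol in electronic energy between the minima at the two ends of the path at ωB97M-V/def2-TZVP//B3LYP-D3(BJ)/def2-SVP in the gas phase. At this level, the step is more uphill than the forecaster's guess of a rough offset implied. The climb comes out as a barrier of 52.0 kcal/mol in electronic energy above the minimum at the reactant end of the path at ωB97M-V/def2-TZVP//B3LYP-D3(BJ)/def2-SVP in the gas phase. For this height, the blind forecast of 30.0 kcal/mol for the barrier in electronic energy above the minimum at the reactant end of the path at ωB97M-V/def2-TZVP//B3LYP-D3(BJ)/def2-SVP in the gas phase came out 22.0 kcal/mol too low.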